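The hydrogen member: `C[c:9]1[n:10][n:11][cH:4][n:3][n:1]1.[CH2:2]=[CH2:5]>>C[C@@:9]12[N:10]=[N:11][C@@H:4]([N:3]=[N:1]1)[CH2:5][CH2:2]2`

The isopropoxy member: `C[c:9]1[n:10][n:11][cH:4][n:3][n:1]1.CC(C)O[CH:2]=[CH2:5]>>CC(C)O[C@H:2]1[C@@:9]2(C)[N:10]=[N:11][C@H:4]([N:3]=[N:1]2)[CH2:5]1`

The two reactions shown share their class: either one, taken from left to right as drawn, is a Diels-Alder reaction of an azine with an alkene or allene.

One swap separates the two: one substituent on C2 is a hydrogen in the hydrogen member and an isopropoxy group in the isopropoxy member. Left-hand side of each: two molecules. One is the azine, a six-membered ring of C9, N10, N11, C4, N3 and N1, with a methyl group on C9 and a hydrogen on C4. The other is the alkene with its double bond between C2 and C5: plain ethene in the hydrogen member, the same unit bearing the isopropoxy group in the isopropoxy member. Right-hand side of each: one molecule, a bicycle with C9 and C4 as bridgeheads, joined by three two-atom bridges, N1-N3, N10-N11 and C2-C5. New on the right, in both members: C9-C2 and C4-C5 form. No pair of bonded atoms comes apart. What is gone is multiple bonding: C2-C5 drops to a single bond, as do C9-N1, C9-N10, N3-C4 and N11-C4, while N1-N3 and N10-N11 rise to double bonds. The group's oxygen sits directly on C2, an atom whose bonds change, on both sides: an alkene carbon on the left, a bridge carbon bonded to C9 and C5 on the right. Its isopropyl carbons lie further off, beyond that oxygen.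

The four reaction energies are computed at B3LYP-D3(BJ)/def2-SVP for the gas phase; reactants and products keep the structures optimised at B3LYP-D3(BJ)/def2-SVP, where their harmonic frequencies are computed as well; both reaction energies are defined alike: the difference between the separate, relaxed molecules of the two sides, with the left-hand side subtracted; which member has the lower, that is the more negative, reaction energy is said only for differences above 1.0 kcal/mol; the conditions behind a free energy are an ideal gas at 1 atm for each molecule, and 298.15 K; two molecules end as one in both reactions: translation and rotation are given up for vibration, a loss of entropy that the free energy counts and the electronic energy does not.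

In electronic energy the reaction energy of the hydrogen member is -24.9 kcal/mol and that of the isopropoxy member -18.0 kcal/mol; the hydrogen member's reaction energy is the lower of the two, by 6.9 kcal/mol.

In free energy, -6.1 kcal/mol is computed as the reaction energy of the hydrogen member, 0.9 kcal/mol as that of the isopropoxy member: a difference of 7.0 kcal/mol, and the hydrogen member lies lower.

On paper, the isopropoxy member's reaction forwards and the hydrogen member's backwards add up to an exchange, whose energy is the isopropoxy member's reaction energy less the hydrogen member's.

From electronic energy to free energy, +18.8 kcal/mol is the shift of the hydrogen member's reaction energy and +18.9 kcal/mol that of the isopropoxy member's; that takes the difference from +6.9 kcal/mol to +7.0 kcal/mol: a change of 0.1 kcal/mol.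

For 319 counted pairs from 277 reactions of the class, a reaction energy shifts by 18.9 kcal/mol in the median, a difference by 0.6 kcal/mol (sizes only); eight in ten differences change by 1.1 kcal/mol at most; for the 233 pairs that can be ranked in electronic energy, the ranking in free energy is the same in 213, reversed in none and too close to call in 20; this pair was itself counted for the class.

On a further pair from this class, the difference in electronic energy is kept as the estimate in free energy, with 1.1 kcal/mol either way covering eight cases out of ten; the ranking is kept in 213 of 233 ranked pairs; a difference changes by 0.6 kcal/mol in the median, a reaction energy on its own shifts by 18.9 kcal/mol: at least twice as much; the 1.1 kcal/mol reflects how the differences scatter, not how accurate the harmonic treatment is.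

This pair's own difference changes by 0.1 kcal/mol between the two settings, within the rule's 1.1 kcal/mol; and the hydrogen member keeps the lower reaction energy from electronic energy to free energy.

How often such an estimate holds was counted on some computed cases of the class; for further cases it may hold less often.

B3LYP-D3(BJ)/def2-SVP puts the electronic reaction energies too high: on the same geometries ωB97M-V/def2-TZVP gives -27.8 kcal/mol for the hydrogen member and -21.7 kcal/mol for the isopropoxy member. In free energy that makes -2.8 kcal/mol for the isopropoxy member, which is downhill, not uphill.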